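`COC(OC)[C:8]1=[C:5](C(F)(F)F)[O:6][C:10](=[O:1])[C:3]1=[O:2]`

The bonds at stake are O6-C10 and C10-C3, and both of them break in this reaction: `COC(OC)[C:8]1=[C:5](C(F)(F)F)[O:6][C:10](=[O:1])[C:3]1=[O:2]>>COC(OC)[C:8]([C:5](C(F)(F)F)=[O:6])=[C:3]=[O:2].[C-:10]#[O+:1]`.

The step drawn here, read from left to right, is a loss of carbon monoxide from a furan-2,3-dione to an alpha-oxoketene.

What is the starting molecule? It is a five-membered ring of C8, C5, O6, C10 and C3, with O6 as its one ring oxygen. C10 carries O1 by a double bond, C3 carries O2 in the same way, and the two carbonyl carbons are bonded to each other. C8 and C5 share the one carbon-carbon double bond of the ring. C5 bears the trifluoromethyl group, and C8 bears a dimethoxymethyl group, a carbon with two methoxy groups and one hydrogen.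

What happens at C10? This atom has three neighbours, O6, C3 and O1, and it parts from the first two. The ring opens at O6-C10, and the break of C10-C3 frees C10 with O1 as the second product. C10-O1 rises to a triple bond, with a formal negative charge on C10 and a formal positive charge on O1.

What is new in the larger product? It is an open chain. O6-C5 rises to a double bond, which makes C5 a ketone carbon bearing the trifluoromethyl group. C8-C5 drops to a single bond. C3-C8 rises to a double bond, and C3, now bonded to C8 and O2 alone, is the central carbon of a ketene unit.

One level throughout, B3LYP-D3(BJ)/def2-SVP, geometries and harmonic frequencies included; 298.15 K, an ideal gas at 1 atm; in this class one molecule passes through the saddle point; each barrier is taken from the reactant at its lowest located minimum.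

To the electronic barrier are added the changes in zero-point energy and thermal enthalpy and the entropy term, which is minus the temperature times the change in entropy.

In free energy the barrier of this step reads 22.4 kcal/mol, in electronic energy 25.6 kcal/mol: they differ by the correction, -3.2 kcal/mol.

A lone molecule gives up neither its translation nor much of its rotation on the way up, so the entropy term stays small: -1.2 kcal/mol.

Among 337 steps of this class the correction runs from -4.5 kcal/mol to -3.2 kcal/mol in four cases of five, with -4.1 kcal/mol as its median; the step told here lies at the upper end of that range.

With 4.1 kcal/mol taken off, the electronic barrier met the barrier in free energy within 0.9 kcal/mol in at least four of five counted steps; the same serves for a further step of the class.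

Here: 25.6 kcal/mol less 4.1 kcal/mol leaves 21.5 kcal/mol, against 22.4 kcal/mol computed: 0.9 kcal/mol apart, inside the margin.

How often such an estimate holds was counted on some computed cases of the class; for further cases it may hold less often.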